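Let us start with what sits on the atoms that are about to react. In `COC(=O)[CH:4]=[N+:5]=[N-:2]` the diazo carbon C4 carries one hydrogen and the ester group, N5 stands in the middle of the chain, and N2 is the bare terminal nitrogen. In `C[C:8]#[CH:7]` the triple bond runs between C7, which carries one hydrogen, and C8, which carries the methyl group. So each partner has one end with a substituent and one end without.

Two ends must meet two ends, and they can meet in two ways. On the substituted carbon at nitrogen path, drawn as `COC(=O)[CH:4]=[N+:5]=[N-:2].C[C:8]#[CH:7]>>COC(=O)[C@H:4]1[N:5]=[N:2][C:8](C)=[CH:7]1`, C4-C7 forms and N2-C8 forms, and the ring of `COC(=O)[C@@H:4]1[CH:7]=[C:8](C)[N:2]=[N:5]1` closes with the methyl-bearing carbon bonded to nitrogen. On the substituted carbon at carbon path, C4-C8 forms and N2-C7 forms, and the ring of `COC(=O)[C@@H:4]1[N:5]=[N:2][CH:7]=[C:8]1C` closes with the methyl-bearing carbon bonded to C4. Each product ring has five atoms, two of them adjacent nitrogens, and in each C4 keeps its ester group and its hydrogen. On both paths C4-N5 drops to a single bond and C7-C8 drops to a double bond.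

Which pairing should have the lower barrier? The forecaster reasoned that the electronic match would lean toward C4 bonding to C8. The forecaster thought that this lean would be weak for an alkyne with a small polarization. Bonding C4 to C8 would bring the ester group and the methyl group together at one forming bond. Bonding C4 to C7 would place the methyl group beside the slim nitrogen end. The forecaster judged that this contrast would decide the matter. The forecaster expected that the substituted carbon at nitrogen path would have the lower barrier.

The setting, unless another is named: electronic energy, ωB97M-V/def2-TZVP//B3LYP-D3(BJ)/def2-SVP, the gas phase, with a barrier measured from the separated molecules. The blind forecast that the substituted carbon at nitrogen path would have the lower barrier does not hold: the barrier in electronic energy above the separated molecules at ωB97M-V/def2-TZVP//B3LYP-D3(BJ)/def2-SVP in the gas phase on the substituted carbon at nitrogen path, 20.2 kcal/mol, and that on the substituted carbon at carbon path, 21.0 kcal/mol, are about the same.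

The barrier in electronic energy above the separated molecules at ωB97M-V/def2-TZVP//B3LYP-D3(BJ)/def2-SVP in the gas phase of the substituted carbon at carbon path and that of the substituted carbon at nitrogen path lie 0.8 kcal/mol apart, which counts as about the same. The substituted carbon at nitrogen path and the substituted carbon at carbon path lie too close to name a winner.

Now we walk to the two transition states and look at each. At both of them the reacting atoms form a ring of five atoms, and the non-reacting carbonyl group on C4 is s-trans, with its oxygen on the side of its bond to C4 away from the double bond C4-N5. We need two definitions here. Bond orders are Wiberg bond orders in the IAO basis and charges are IAO charges, at B3LYP-D3(BJ)/def2-SVP. As for where the saddle points lie along their paths, the transition state is early in both paths. The two paths are about the same in the mean share of their change in bond order that the two forming bonds have made and the charge on C4, all at the transition state.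

The next question is the balance between the two forming bonds on each path. The synchronicity at the transition state of the substituted carbon at carbon path, 0.99, is larger than that at the transition state of the substituted carbon at nitrogen path, 0.89. C4-C8 and N2-C7 are about equally far along at the transition state of the substituted carbon at carbon path.

We turn to the atoms at the ends of the forming bonds, leaving C4 aside. Here the calculation has a charge of -0.24 e on C7 at the transition state of the substituted carbon at nitrogen path, a charge of -0.04 e on C8 and a charge of -0.07 e on N2. Beside these stand a charge of -0.25 e on C7 at the transition state of the substituted carbon at carbon path, a charge of -0.03 e on C8 and a charge of -0.05 e on N2.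

Now the two products, each with its ring closed. The reaction energy in electronic energy between the separate, relaxed molecules of the two sides at ωB97M-V/def2-TZVP//B3LYP-D3(BJ)/def2-SVP in the gas phase on the substituted carbon at nitrogen path, -47.9 kcal/mol, and that on the substituted carbon at carbon path, -47.5 kcal/mol, are about the same.

We take one more look at the two barriers. The barrier in electronic energy above the separated molecules at B3LYP-D3(BJ)/def2-SVP in the gas phase on the substituted carbon at nitrogen path, 16.4 kcal/mol, and that on the substituted carbon at carbon path, 16.6 kcal/mol, are about the same.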